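Which bonds change in this step, and what should I keep in mind about its barrier?

Start with the groups on the reacting atoms, as drawn in `O=[C:5]=[N:7][CH:2](O)O>>O=[CH:5][N:7]=[C:2](O)O`: two hydroxyl groups sit on C2, and a doubly bonded oxygen sits on C5. A class here gathers steps in which the same bonds change; in this step a carbon-hydrogen bond forms, a carbon-hydrogen bond breaks, a carbon-nitrogen single bond becomes a double bond and a carbon-nitrogen double bond becomes a single bond; its fellow members are steps that start from one molecule, from two public data sets, recomputed here. For the class it counts which bonds change and which of them share an atom, nothing else in the molecule; no member has more than 8 non-hydrogen atoms.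

Now take the reactant patiently, atom by atom. It is a single open-chain molecule with an isocyanate group, and C5 is the central carbon of that group, with double bonds to its oxygen and to N7. N7 has C5 and C2 as its two neighbours and bears no hydrogen. C2 is a saturated carbon with four single bonds: to N7, to H2 and to the two hydroxyl oxygens. H2 is the one hydrogen on carbon in the whole molecule; the other two hydrogens sit on oxygen.

In this step H2 changes carbon. C2-H2 breaks and C5-H2 forms, between two carbons that are both bonded to N7. At the saddle point the reacting atoms C2, N7, C5 and H2 form a ring of four atoms. C2-N7 rises to a double bond, and N7-C5 drops to a single bond. In the product C5 is a formyl carbon, bearing the former H2, its oxygen and N7, and C2 bears its two hydroxyl groups and the new double bond to N7.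

Both barriers count from the minimum at the reactant end of the path, at B3LYP-D3(BJ)/def2-SVP, with geometries and harmonic frequencies of that level, as an ideal gas at 298.15 K and 1 atm; in this class one molecule passes through the saddle point. From electronic to Gibbs free energy a barrier adds three changes: zero-point energy, thermal enthalpy, and entropy times minus the temperature. -2.1 kcal/mol: that is the correction of this step, whose barrier is 55.7 kcal/mol in electronic energy and 53.6 kcal/mol in free energy. Over 46 counted steps of the class: a median correction of -3.7 kcal/mol, -4.7 kcal/mol to -2.5 kcal/mol for four in five; this step's correction lies over that range. To estimate a further step of this class, take 3.7 kcal/mol off its electronic barrier and expect to be within 1.2 kcal/mol, as for at least four in five counted steps. Here: 55.7 kcal/mol less 3.7 kcal/mol leaves 52.0 kcal/mol, against 53.6 kcal/mol computed: 1.6 kcal/mol apart, outside the margin.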